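`Cl[c:8]1o[cH:7][cH:4][cH:5]1.N#C/[CH:9]=[CH:2]/Cl`

Change the group on C8 of a furan, keep the alkene partner, and how far does the barrier of the cycloaddition move? As a synthetic chemist I look at the drawing first, and the chloro member can stand for all four: `Cl[c:8]1o[cH:7][cH:4][cH:5]1.N#C/[CH:9]=[CH:2]/Cl>>N#C[C@H:9]1[C@H:7]2O[C@:8](Cl)([CH:5]=[CH:4]2)[C@@H:2]1Cl`. The furan is `Cl[c:8]1[cH:5][cH:4][cH:7]o1` and the alkene is `N#C/[CH:9]=[CH:2]/Cl`. Going round the furan, the atoms run C8, C5, C4, C7, and the ring oxygen joins C7 and C8. On the alkene, C2 carries the chlorine and C9 carries the cyano group.

Every member forms the same two new bonds, C8-C2 and C7-C9, and the reacting atoms C8, C5, C4, C7, C9 and C2 form a ring of six atoms at the transition state. In the same step, C8-C5 drops to a single bond, C4-C7 drops to a single bond, C2-C9 drops to a single bond, and C5-C4 rises to a double bond. The ring oxygen ends up as a bridge between C7 and C8. In each product, C8 holds the varied group, the ring oxygen, C5 and C2.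

What differs sits directly on a reacting atom, C8, the carbon that bonds to the chlorine-bearing end of the alkene. C7, at the other end of the furan, carries a hydrogen in every member. Sorting by the atom attached to C8 gives three kinds. The chloro member and the bromo member, `Brc1ccco1`, have a halogen there. The methoxy member, `COc1ccco1`, has an oxygen there. The ethyl member, `CCc1ccco1`, has a carbon there.

So the questions for the chemist are plain. Do the two halogen members share one barrier? Where do the oxygen and carbon cases stand?

Unless something else is named, an energy here is an electronic energy at ωB97M-V/def2-TZVP on geometries from B3LYP-D3(BJ)/def2-SVP in the gas phase, and a barrier is counted from the separated molecules. For the halogen pair, the calculation says that the barrier in electronic energy above the separated molecules at ωB97M-V/def2-TZVP//B3LYP-D3(BJ)/def2-SVP in the gas phase for the chloro member, 20.1 kcal/mol, and that for the bromo member, 20.1 kcal/mol, are about the same. Computed side by side, the barrier in electronic energy above the separated molecules at ωB97M-V/def2-TZVP//B3LYP-D3(BJ)/def2-SVP in the gas phase for the methoxy member, 19.1 kcal/mol, and that for the ethyl member, 18.5 kcal/mol, are about the same. Across all four members the calculation finds a range of 1.6 kcal/mol between the lowest and the highest value of the barrier in electronic energy above the separated molecules at ωB97M-V/def2-TZVP//B3LYP-D3(BJ)/def2-SVP in the gas phase in the series.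

Does the reaction energy change from member to member along with the barrier? In the calculation, in rising order of the reaction energy in electronic energy between the separate, relaxed molecules of the two sides at ωB97M-V/def2-TZVP//B3LYP-D3(BJ)/def2-SVP in the gas phase: the methoxy member, -17.7 kcal/mol; the chloro member, -16.1 kcal/mol, and the ethyl member, -16.1 kcal/mol, and the bromo member, -16.0 kcal/mol, about the same.

Now the transition state itself. How long are the two new bonds at that point? In the optimised structures, for C8-C2, the bond at the carbon with the varied group, in rising order of the length of C8-C2 at the transition state: the ethyl member, 1.99 Å, and the bromo member, 2.02 Å, and the chloro member, 2.02 Å, about the same; the methoxy member, 2.09 Å. The partner bond in the halogen pair comes out as a C7-C9 distance of 2.24 Å at the transition state of the chloro member and a C7-C9 distance of 2.24 Å at the transition state of the bromo member. The other two members have a C7-C9 distance of 2.18 Å at the transition state of the methoxy member and a C7-C9 distance of 2.27 Å at the transition state of the ethyl member.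

Distances are one measure, and bond order is another. By bond order is meant the Wiberg bond order in the IAO basis, at B3LYP-D3(BJ)/def2-SVP. How far have the new bonds come at the saddle point? For the ethyl case, on average the two forming bonds stand at 46% of their change in bond order at the transition state of the ethyl member, and for the methoxy case, on average the two forming bonds stand at 45% of their change in bond order at the transition state of the methoxy member. In the halogen pair, on average the two forming bonds stand at 45% of their change in bond order at the transition state of the chloro member, and on average the two forming bonds stand at 45% of their change in bond order at the transition state of the bromo member. The transition state is central in all four members.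

One question remains for anyone comparing these four furans: how evenly do the two new bonds change? Computed for the whole series, in rising order of the synchronicity at the transition state: the ethyl member, 0.82, and the bromo member, 0.87, and the chloro member, 0.87, about the same; the methoxy member, 0.95.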